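What barrier does the step `c1c2c(c[nH]c2ccc1OC)CC[C@@H]1c2c(cccc2)CC[N:2]1C.[CH3:8][Br:9]>>O(C)c1cc2c(cc1)[nH]cc2CC[C@@H]1c2ccccc2CC[N+:2]1([CH3:8])C.[Br-:9]` have, and how long are its two changing bonds at the transition state?

The forecaster thought that the lone pair on N2 should attack C8 from the back and push bromide off. As drawn, the step is an SN2 attack on an alkyl halide by a tertiary amine.

The drawings show what has to change. In the substrate, N2 carries three carbon substituents: a methyl group, a ring methylene and the ring carbon that bears the side chain to the indole. In the bromomethane, C8 carries the bromine. One bond forms, N2-C8, and one breaks, C8-Br9. In the product, N2 bears a formal positive charge and bromine stands alone as an anion.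

The forecaster reasoned that a neutral pair would give a cation and an anion here. It argued that only the attraction within the pair would stabilise these separating charges. The forecaster expected a barrier well above that of an anionic substitution. It thought that a basic nitrogen with three alkyl-type substituents would help. The forecaster judged that the branched ring carbon beside N2 should hinder the incoming methyl group, but it reasoned that the small electrophile would keep this penalty down. It assumed that polarisation of the large substrate would help the charges somewhat. The forecaster expected C8-Br9 to be strongly stretched at the transition state, and it expected N2-C8 to be long there beside its length in the product.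

Behind structures and energies stands a neural network potential named OrbMol v2. Throughout, counting starts at the partners' complex, in gas-phase electronic energy, if nothing else is said.

For the attack of N2 on C8, the computation yields a 24.5 kcal/mol barrier. The blind forecast of 19.0 kcal/mol for the barrier ended up 5.5 kcal/mol too low. The barrier belongs to one initial conformer.

Next come the bonds themselves. Charges and Wiberg bond orders are from GFN2-xTB.

The computed structures set N2-C8 measuring 1.50 Å at the path's end beside an N2-C8 separation of 1.96 Å at the saddle point. The forecast of 2.15 Å for N2-C8 turned out 0.19 Å too long. The saddle point carries a bond order of 0.38 for N2-C8, and there the bond on the other side of C8 has a bond order of 0.55 for C8-Br9.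

For the bond to bromine, the optimised structures give C8-Br9 at 1.94 Å at the reactant end of the path and C8-Br9 measuring 2.47 Å at the saddle. The guess of 2.48 Å for C8-Br9 lay 0.01 Å too long. The potential stands in for ωB97M-V in def2-TZVPD.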